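`C[C:4]1=[N:12][C:8](=O)[NH:10][CH2:14][N:2]1C>>[NH:10]=[CH2:14].C/[C:4]([N:12]=[C:8]=O)=[N:2]/C` is the first reaction, and `C[C:11](C)=[N:6][N:9]=[CH2:1]>>C[C:11]1(C)[N+:9]([CH2-:1])=[N:6]1` is the second reaction. Do two barriers keep their order and their distance from each other on the way from electronic energy to free energy?

Before any energy is named, what is there to read in the drawings? Start with the first reaction. Its reactant `C[C:4]1=[N:12][C:8](=O)[NH:10][CH2:14][N:2]1C` is a ring of six atoms. Going round, the ring runs C4, N12, C8, N10, C14, N2 and back to C4. C4 bears a methyl group, and N2 bears one too. C8 carries the carbonyl oxygen, N10 carries a hydrogen, and C14 is a methylene group. The one double bond inside the ring is drawn between C4 and N12.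

Which bonds have to go for this ring to fall into two parts? N10-C8 breaks and C14-N2 breaks. These two bonds flank the pair N10 and C14. The pair departs with its three hydrogens and becomes `[NH:10]=[CH2:14]`, and C14-N10 rises to a double bond. What happens among the other four ring atoms? C8-N12 rises to a double bond, C4-N12 drops to a single bond, and N2-C4 rises to a double bond. The result is `C/[C:4]([N:12]=[C:8]=O)=[N:2]/C`, an open chain. In it N12, C8 and the oxygen make up an isocyanate group attached to C4, and C4 is doubly bonded to N2, which keeps its methyl group. At the transition state the reacting atoms form a ring of six atoms.

Now the second reaction. Its reactant `C[C:11](C)=[N:6][N:9]=[CH2:1]` is an open chain of four atoms, C1, N9, N6 and C11, with a double bond at each end and a single bond between the two nitrogen atoms. C1 is a methylene end, and C11 bears two methyl groups. What closes here? C11-N9 forms. With it C11, N9 and N6 stand in a ring of three atoms. C1-N9 drops to a single bond, and C11-N6 drops to a single bond. In the product `C[C:11]1(C)[N+:9]([CH2-:1])=[N:6]1` the double bond inside the ring is drawn between the two nitrogen atoms. N9 bears a formal positive charge, and C1, outside the ring, bears a formal negative one.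

Where are the two alike, and where do they part? Both reactants are drawn with carbon-nitrogen double bonds, and both reactions start from one neutral molecule. The first reaction opens a ring and ends free of formal charges. The second reaction closes a ring and ends with two formal charges in one molecule. An oxygen atom is present in the first reaction alone. Two bonds break in the first reaction, and one bond forms in the second reaction. Of all these points, which is kept in view for the energies? On the count of molecules and on hydrogen, the first reaction's one reactant molecule ends as two molecules, the second reaction's stays one; in neither is a hydrogen among the atoms whose bonds form or break.

What has to be fixed before an energy means anything? The level is ωB97M-V/def2-TZVP on geometries from B3LYP-D3(BJ)/def2-SVP in the gas phase throughout; each barrier is counted from the minimum at the reactant end of the path. And from where do the terms beyond the electronic energy come? Temperature 298.15 K; zero-point and thermal terms from the frequencies at B3LYP-D3(BJ)/def2-SVP.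

The first reaction's barrier in kcal/mol: electronic energy 59.4; with zero-point energy 56.3; enthalpy 56.5; free energy (harmonic, 1 atm) 55.8; free energy (low modes after Grimme, 1 M) 56.1. The second reaction's barrier in kcal/mol: electronic energy 55.0; with zero-point energy 53.8; enthalpy 53.3; free energy (harmonic, 1 atm) 54.9; free energy (low modes after Grimme, 1 M) 54.5.

What does the zero-point energy do to each barrier? Step for step, adding zero-point energy moves the first reaction's barrier by -3.1 kcal/mol and the second reaction's by -1.2 kcal/mol: the first reaction's step is the lower by 1.9 kcal/mol. What happens on the passage from enthalpy to free energy? In the calculation, from enthalpy to free energy (harmonic, 1 atm) the second reaction's barrier shifts by +1.6 kcal/mol and the first reaction's by -0.7 kcal/mol; 2.3 kcal/mol lies between the two steps, and the higher one is the second reaction's.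

Is either zero-point step out of the ordinary for a reaction of its kind? Set against other computed reactions, -3.1 kcal/mol is the first reaction's zero-point step; the 1,588 computed reactions in which one molecule ends as more have a median of -4.2 kcal/mol, with the first tenth at -6.1 kcal/mol and the last at -2.3 kcal/mol: it lies between the two tenths. Likewise, the second reaction's zero-point step, -1.2 kcal/mol, lies between the first and the last tenth of the 5,363 computed reactions in which one molecule stays one: median -2.2 kcal/mol, first and last tenth -3.9 kcal/mol and -0.9 kcal/mol.

The closing entry of each list also changes the standard state; what does that change do? A move of the standard state from 1 atm to 1 M changes neither free-energy barrier: one species goes in and one saddle point comes out in each reaction.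

Now the opening question can be taken up: in electronic energy the first reaction's barrier is the higher by 4.4 kcal/mol, in free energy (low modes after Grimme, 1 M) by 1.6 kcal/mol: the gap has shrunk by 2.8 kcal/mol. How often does a pair of this kind behave like this one in its zero-point steps? In the computed set, the zero-point step is the lower for the reaction whose molecule ends as more, as in 66 of 100 pairs of this kind.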